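The groups at the reacting atoms can be read straight from the reaction as drawn, `CC(C)O[C@H:7]1[CH:4]=[C:2](C)[O:6]1>>CC(C)O/[CH:7]=[CH:4]/[C:2](C)=[O:6]`. On the left stands `C[C:2]1=[CH:4][C@H:7](OC(C)C)[O:6]1`, a four-membered ring of one oxygen and three carbons; going round it, O6 is bonded to C2, C2 to C4, C4 to C7, and C7 back to O6. C7 carries one hydrogen and an isopropoxy group, so it is bonded to two oxygens: O6 in the ring and the ether oxygen outside it. The central carbon of the isopropoxy group bears two methyl groups and stands one atom away from C7. C7 is also the stereocentre of the reactant, with its configuration drawn. C4 carries one hydrogen and no other group. C2 carries a methyl group, and it is joined to O6 by a single bond and to C4 by the double bond of the ring. The two substituted carbons, C2 and C7, are both bonded to O6 and to C4, and C4 lies between them with its hydrogen.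

As drawn, from left to right, this step is a four-electron ring opening of a 2H-oxete.

On the right stands `C[C:2](=[O:6])/[CH:4]=[CH:7]/OC(C)C`, an open chain. Reading along it from the ether oxygen, the isopropoxy group sits on C7, C7 is doubly bonded to C4, C4 is singly bonded to C2, and C2 carries the methyl group and O6 as a carbonyl oxygen. The double bond C4-C7 is drawn trans, with the ether oxygen and C2 on opposite sides. Each hydrogen and each substituent stays on the atom that carried it in the ring.

Between the two structures, O6-C7 breaks, and that opens the ring. O6-C2 rises to a double bond. C4-C7 rises to a double bond. C2-C4 drops to a single bond. Each of the labelled atoms O6, C2, C4 and C7 therefore has a part in a bond that changes, and the stereocentre at C7 on the left becomes a doubly bonded carbon on the right. The oxygen that was in the ring ends as the carbonyl oxygen on C2, and the ether oxygen stays on C7 throughout.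

How far has O6-C7 come at the saddle point of this step, and where does that place the step among its like?

Energies are electronic, at B3LYP-D3(BJ)/def2-SVP in the gas phase, counted from the minimum at the reactant end of the path; how far a bond has come means the share made of its change in Wiberg bond order between the path's two ends. The step has a barrier of 10.0 kcal/mol and a reaction energy of -29.0 kcal/mol. At the saddle point O6-C7 measures 2.01 Å (bond order 0.41). 54%: so far the breaking bond has come at the saddle point; over 209 steps of the class, computed alike, the median is 48%, and the middle eight tenths run from 45% to 57%: this step lies inside that span. Up to a reaction energy of -27.6 kcal/mol, their median, these steps make up the more downhill half, with saddle points at a median of 48%; the other half at 50%: 2 points apart, the more downhill half the less far along, but step by step the tie is weak (a correlation of +0.23 between reaction energy and progress; under +0.50): in this class the two halves do not part clearly; this step is of the more downhill half. Its class beside two others computed alike, in the order of their median reaction energies; each gives that median and the median of how far the bonds have come at the saddle points: 45 steps of the kind an addition of a singlet carbene to an alkyne (a cyclopropene forms): -66.8 kcal/mol, 26%; this step's own class, 209 steps: -27.6 kcal/mol, 48%; 152 steps of the kind a [1,5]-sigmatropic shift of a silyl group around a cyclopentadiene ring: +1.4 kcal/mol, 51%. On a next step of this step's class allow for 9 points to either side of the class's median: eight of ten or more of its steps lie within that.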